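`CO[C@@H:9]1[C:2](=O)[CH:6]=[C:4]1O[Si](C)(C)C>>CO/[CH:9]=[C:4](/O[Si](C)(C)C)[CH:6]=[C:2]=O`

`CCC[C:4]1=[CH:6][C:2](=O)[C@H:9]1OC>>CCC/[C:4]([CH:6]=[C:2]=O)=[CH:9]/OC`

The two reactions drawn here belong to one class: read from left to right, each is an electrocyclic ring opening of a cyclobutenone to a vinylketene.

The single change between the two structures is the group on C4: the trimethylsiloxy member carries a trimethylsiloxy group there, bound through oxygen, and the propyl member carries a propyl chain, bound through carbon. Each reactant is a cyclobutenone, a four-membered carbocycle. Within that ring, C2 is the ketone carbon, C6 bears a hydrogen and is double-bonded to C4, and C9, which bears a hydrogen and a methoxy group, is bonded to both C2 and C4. The bond changes are the same for both members. C2-C9 breaks and opens the ring, and no pair of atoms becomes newly bonded. C2-C6 rises to a double bond, C4-C9 rises to a double bond, and C6-C4 drops to a single bond. The varied group stands on neither end of the breaking bond: its atom, C4, is directly bonded to C9, one of those two ends. Each product is an open-chain vinylketene: C6 is bound to the ketene carbon C2, which keeps its oxygen, and the methoxy group stands on C9, with the varied group still on C4.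

The kind of energy and the medium stay the same throughout: electronic energy, in the gas phase; the energies at both levels rest on the geometries optimised at B3LYP-D3(BJ)/def2-SVP; a gap is called only where it is larger than 1.0 kcal/mol; the zero of both barriers is the reactant at its lowest located minimum.

At B3LYP/def2-SVP the calculation gives 35.8 kcal/mol for the trimethylsiloxy member and 37.6 kcal/mol for the propyl member: the trimethylsiloxy member has the lower one, by 1.8 kcal/mol.

For the trimethylsiloxy member the barrier at B3LYP-D3(BJ)/def2-SVP is 35.2 kcal/mol, for the propyl member it is 36.4 kcal/mol: the two lie 1.2 kcal/mol apart, and the trimethylsiloxy member has the lower barrier.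

The change from B3LYP/def2-SVP to B3LYP-D3(BJ)/def2-SVP moves the trimethylsiloxy member's barrier by -0.6 kcal/mol and the propyl member's by -1.2 kcal/mol; taken as the propyl member's barrier less the trimethylsiloxy member's, the gap is +1.8 kcal/mol at B3LYP/def2-SVP and +1.2 kcal/mol at B3LYP-D3(BJ)/def2-SVP, a move of 0.6 kcal/mol.

Taking the counted pairs of the class together, 350 pairs of 307 reactions, a gap moves by 0.3 kcal/mol in the median where a barrier moves by 0.6 kcal/mol (sizes alone), and by 0.7 kcal/mol or less in eight pairs of ten; of the 221 pairs whose gap is called at B3LYP/def2-SVP, the order is kept at B3LYP-D3(BJ)/def2-SVP by 211, turned round by none and too close to call for 10; this pair is one of those counted.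

If a further pair of this class is in question, the gap at B3LYP/def2-SVP carries over to B3LYP-D3(BJ)/def2-SVP as it is, within 0.7 kcal/mol in eight cases of ten; a barrier by itself moves by 0.6 kcal/mol in the median, at least twice as far as a gap (0.3 kcal/mol); what is counted is how the change of level carries through a pair, not the error of either level.

The gap of this pair moves by 0.6 kcal/mol, which lies within the 0.7 kcal/mol of eight in ten; the order of the two holds, with the trimethylsiloxy member the lower at B3LYP/def2-SVP as at B3LYP-D3(BJ)/def2-SVP.

How often such an estimate holds was counted on some computed cases of the class; for further cases it may hold less often.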